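`CC(C)/[CH:2]=[S+:5]/[O-:6].C/[CH:8]=[CH:4]\C(F)(F)F>>CC(C)[C@H:2]1[S:5][O:6][C@H:4](C(F)(F)F)[C@@H:8]1C`

`CC(C)/[CH:2]=[S+:5]/[O-:6].C/[CH:8]=[CH:4]\OC(F)(F)F>>CC(C)[C@H:2]1[S:5][O:6][C@H:4](OC(F)(F)F)[C@@H:8]1C`

As drawn, from left to right, either reaction is a 1,3-dipolar cycloaddition of a sulfine (a thiocarbonyl oxide) to an alkene.

Both reactions start from the same sulfine, and both alkenes have a methyl group on C8. In the sulfine, C2 carries an isopropyl group and one hydrogen and is double-bonded to S5. As drawn, S5 has the positive charge and its neighbour O6 the negative one. The alkene partner has a double bond between C8 and C4, with one hydrogen on each of these carbons. Two bonds form in each reaction: C2-C8 and O6-C4. C2-S5 drops to a single bond, and C8-C4 drops to a single bond. No bond breaks as drawn.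

The one change is the group on C4, an atom that takes part in the new bond O6-C4. The trifluoromethyl member has a trifluoromethyl group there, attached through its carbon. The trifluoromethoxy member has a trifluoromethoxy group there, attached through its oxygen, which in turn holds the trifluoromethyl unit. Each product is an uncharged five-membered ring running C2, S5, O6, C4, C8, with the isopropyl group on C2, the methyl group on C8 and the varied group on C4.

Which barrier is the lower is said only for gaps over 1.0 kcal/mol; the two barriers have one kind of zero: the separated molecules; every barrier below is an electronic energy in the gas phase; the geometries come from B3LYP-D3(BJ)/def2-SVP for both levels.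

The trifluoromethyl member comes to a barrier of 9.4 kcal/mol at B3LYP-D3(BJ)/def2-SVP, the trifluoromethoxy member to one of 9.3 kcal/mol; at 0.1 kcal/mol apart the two are too close to call.

For the trifluoromethyl member the barrier at B3LYP-D3(BJ)/def2-TZVP is 19.9 kcal/mol, for the trifluoromethoxy member it is 18.7 kcal/mol: the two lie 1.2 kcal/mol apart, and the trifluoromethoxy member has the lower barrier.

The barriers move by +10.5 kcal/mol for the trifluoromethyl member and by +9.4 kcal/mol for the trifluoromethoxy member between B3LYP-D3(BJ)/def2-SVP and B3LYP-D3(BJ)/def2-TZVP; with its sign, as the trifluoromethoxy member's barrier less the trifluoromethyl member's, the gap reads -0.1 kcal/mol and then -1.2 kcal/mol: a move of 1.1 kcal/mol.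

For the 436 pairs counted in this class, which 356 reactions make up, the median size of a barrier's move is 9.1 kcal/mol, that of a gap's move 0.9 kcal/mol; 1.5 kcal/mol or less holds for eight of ten gaps; where the gap is called at B3LYP-D3(BJ)/def2-SVP, in 297 pairs, the order holds at B3LYP-D3(BJ)/def2-TZVP in 243, turns in none and is too close to call in 54; this pair is among those counted.

Should a further pair of this class come up, carry the gap over from B3LYP-D3(BJ)/def2-SVP to B3LYP-D3(BJ)/def2-TZVP unchanged and allow 1.5 kcal/mol, which covers eight cases of ten; the barriers themselves move at least twice as far: 9.1 kcal/mol in the median against 0.9 kcal/mol; these numbers are on the change of level alone, not on how true either level is.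

The gap of this pair moves by 1.1 kcal/mol, which lies within the 1.5 kcal/mol of eight in ten; at B3LYP-D3(BJ)/def2-SVP the two are too close to call; at B3LYP-D3(BJ)/def2-TZVP the trifluoromethoxy member has the lower barrier.

How often such an estimate holds was counted on some computed cases of the class; for further cases it may hold less often.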